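A: Start with what is drawn. The reactant is `[H]/N=C\C(=O)C=C(N)N`, with labels `[H]/N=[CH:1]\[C:3](=[O:2])[CH:6]=[C:4](N)N`. C1 is the carbon of the imine group and bears one hydrogen. It sits on C3, the carbonyl carbon, whose oxygen is O2. C3 is joined to C6, and C6 is doubly bonded to C4, which carries two amino groups.

B: And the product?

A: The product is `[H]/N=[CH:1]\[C:4](N)(N)[CH:6]=[C:3]=[O:2]`. C1 now sits on C4, which keeps both amino groups and has four single bonds. C3 is left with two neighbours, C6 and O2, each drawn with a double bond.

B: So the imine carbon walks from one end of the three-carbon chain to the other. Name the bonds.

A: C4-C1 forms. C3-C1 breaks. C3-C6 rises to a double bond and C4-C6 drops to a single bond. At the transition state C1, C3, C6 and C4 make a four-membered ring, and O2 lies outside it.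

B: What would one expect from the structures alone?

A: A forecaster who saw only the structures reasoned that a shift of a carbon group across three atoms should have no easy route in a single transition state, so the barrier should be large. The forecaster argued that the conjugation between the amino groups and the carbonyl group would be lost in the product, so the transition state should come late. It reasoned that C3-C1 would loosen first and that C1 would only then swing over to C4. The forecaster pictured a path in two stages, with C3-C1 changing before C4-C1.

B: Then follow the path. What do the words mean?

A: Two conventions come first: unless something else is named, an energy here is an electronic energy at B3LYP-D3(BJ)/def2-SVP in the gas phase, and a barrier is counted from the minimum at the reactant end of the path. Likewise, by bond order is meant the Wiberg bond order in the IAO basis, by charge the IAO charge.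

B: Take a point on the way up and look at both bonds to C1.

A: 23% into the stretch of the path in which the bonds change, the electronic energy at B3LYP-D3(BJ)/def2-SVP in the gas phase stands at 49.5 kcal/mol above the minimum at the reactant end of the path; C4-C1 is 2.32 Å long (bond order 0.08), C3-C1 is 1.80 Å long (0.71).

B: Where is the top, counted along that stretch?

A: The transition state lies at 51% of the stretch of the path in which the bonds change. On its placement, the blind forecast that the transition state would be late does not hold: judged by how far the bond changes have come, the transition state is central.

B: How high is it?

A: At the saddle point the calculation finds a barrier in electronic energy above the minimum at the reactant end of the path at B3LYP-D3(BJ)/def2-SVP in the gas phase that comes to 60.3 kcal/mol. A single-point energy on the same geometries yields a barrier in electronic energy above the minimum at the reactant end of the path at ωB97M-V/def2-TZVP//B3LYP-D3(BJ)/def2-SVP in the gas phase that comes to 61.9 kcal/mol.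

B: And against the estimate?

A: The blind forecast of 48.0 kcal/mol for the barrier in electronic energy above the minimum at the reactant end of the path at B3LYP-D3(BJ)/def2-SVP in the gas phase came out 12.3 kcal/mol too low.

B: Now the far side. Look at the same two bonds again.

A: 74% into the stretch of the path in which the bonds change, the electronic energy at B3LYP-D3(BJ)/def2-SVP in the gas phase stands at 52.0 kcal/mol above the minimum at the reactant end of the path; C4-C1 is 1.90 Å long (bond order 0.66), C3-C1 is 2.22 Å long (0.12).

B: Where does each of the two bonds reach its midpoint?

A: C3-C1 is half changed at 42% of the stretch of the path in which the bonds change, and C4-C1 is half changed at 59% of that stretch.

B: Does that fix a sequence?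

A: As for the sequence, the blind forecast that C3-C1 would change before C4-C1 along the path has the numbers leaning in its favour: they put C3-C1 ahead, though not by enough on every measure for a firm call.

B: What about the number of stages?

A: Regarding the course of the path as a whole, the forecast that the path would run in two stages does not hold: along the path the bonds change in one stage.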